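Which groups sit at the reacting atoms of this reaction, `[F:7][C:9][F:5].CC(C)(C(=O)C(F)(F)F)[C:4]#[CH:2]>>CC(C)(C(=O)C(F)(F)F)[C:4]1=[CH:2][C:9]1([F:7])[F:5]`? The step drawn here, read from left to right, is an addition of a singlet carbene to an alkyne (a cyclopropene forms). Start with the carbene, `[F:7][C:9][F:5]`: C9 carries two fluorine atoms, F5 and F7, and no other substituent. Now turn to the alkyne, `[CH:2]#[C:4]C(C)(C)C(=O)C(F)(F)F`, whose triple bond joins C2 and C4. What does each end of that bond carry? C2 is the terminal carbon and bears one hydrogen. C4 bears a quaternary carbon, and that carbon holds two methyl groups and a ketone carbonyl group. The carbonyl carbon in turn carries a trifluoromethyl group. Which bonds change? Two bonds form, C9-C2 and C9-C4, and C2-C4 drops to a double bond. What is new in the product, `CC(C)(C(=O)C(F)(F)F)[C:4]1=[CH:2][C:9]1([F:7])[F:5]`? It has a three-membered ring, in which C9 is the saturated carbon bearing both fluorine atoms. Both barriers are electronic energies in the gas phase, counted from the separated molecules, on geometries from B3LYP-D3(BJ)/def2-SVP. -4.4 kcal/mol: by so much this step's barrier moves from B3LYP/def2-SVP, 9.5 kcal/mol, to B3LYP-D3(BJ)/def2-SVP, 5.1 kcal/mol. In its class 112 steps are computed alike, median move -4.4 kcal/mol; the middle eight tenths reach from -5.2 kcal/mol to -3.6 kcal/mol: this step lies inside that span. The class's median added to the barrier at B3LYP/def2-SVP estimates the barrier at B3LYP-D3(BJ)/def2-SVP for a next step computed alike, 0.8 kcal/mol being the allowance: in the class itself that held for eight of ten or more of the steps. If nothing is added, this step's barrier at B3LYP/def2-SVP is 4.4 kcal/mol off the one at B3LYP-D3(BJ)/def2-SVP; the class's median added gives a sum of 5.1 kcal/mol, 0.0 kcal/mol away: within the allowance. This step is one of the 112 steps counted.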